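Which bonds have to be made and broken in `O=[C:1]=[CH2:4].C1C[CH:3]=[CH:8]O1>>O=[C:1]1[CH2:4][C@H:8]2OCC[C@@H:3]12`?

Two bonds have to be made, C4-C8 and C1-C3, while C4-C1 drops to a single bond and C3-C8 drops to a single bond; what breaks is one of the two links in each of those double bonds. The step drawn here, read from left to right, is a [2+2] cycloaddition of a ketene with an alkene to a cyclobutanone.

On the left stands the ketene, with C1 as its central carbon, double-bonded to oxygen on one side and to C4 on the other; C4 carries two hydrogens. Its partner is a five-membered ring of four carbons and one oxygen, with C3 and C8 as the doubly bonded pair. C8 is attached to the ring oxygen and C3 to a ring methylene, and each carries one hydrogen. On the right stands a single bicyclic molecule. Its four-membered ring runs through C1, C4, C8 and C3, with C1 as the carbonyl carbon and C4 as a methylene. That ring shares the C3-C8 bond with the oxygen-containing five-membered ring. C3 and C8 are drawn as stereocentres.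

The comparison is of electronic energies in the gas phase; both levels are run on one set of geometries, from B3LYP-D3(BJ)/def2-SVP; reaction energies are differences between the separate, relaxed molecules of the two sides. The reaction energy of this step is -26.0 kcal/mol at B3LYP-D3(BJ)/def2-SVP, -19.5 kcal/mol at B3LYP-D3(BJ)/def2-TZVP; the shift is +6.5 kcal/mol. Over 85 counted steps of this class, shifts run from +5.6 kcal/mol to +7.1 kcal/mol in eight cases of ten, with a median of +6.3 kcal/mol; among those counted, this step lies inside that span. For a further step in this class, add 6.3 kcal/mol to its reaction energy at B3LYP-D3(BJ)/def2-SVP to estimate the one at B3LYP-D3(BJ)/def2-TZVP; 0.8 kcal/mol is the margin, as far as that span reaches from the median; the margin is on the shift between the two levels alone, not on how accurate either level is. Worked on this step, -26.0 kcal/mol plus 6.3 kcal/mol makes -19.7 kcal/mol; at B3LYP-D3(BJ)/def2-TZVP the calculation gives -19.5 kcal/mol, a gap of 0.2 kcal/mol, inside the margin.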